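In `Br[c:4]1[cH:8][cH:5]o[cH:7]1` bromine sits on C4, and C4 is bonded to C7 and C8. C5 and C7 both carry the ring oxygen, so C7 is a direct neighbour of the bromine-bearing carbon, while C8 stands between C4 and C5. In `[O:3]=[CH:6]C(F)F` the carbonyl carbon C6 carries the difluoromethyl group and is double-bonded to O3. The step as drawn is `Br[c:4]1[cH:8][cH:5]o[cH:7]1.FC(F)[CH:6]=[O:3]>>FC(F)[C@@H:6]1[C@@H:5]2O[C@@H:7]([C:4](Br)=[CH:8]2)[O:3]1`. As drawn, from left to right, this step is a hetero-Diels-Alder reaction of a diene with a heterodienophile. Two bonds form, C5-C6 and C7-O3. In the product C8-C4 rises to a double bond, C5-C8 and C4-C7 each drop to a single bond, and C6-O3 drops to a single bond. The transition state is exo with respect to the difluoromethyl group, and its reacting atoms form a ring of six atoms.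

The forecaster reasoned that the ring would have to surrender the stabilisation of its cyclic pi system. It expected that cost to raise the barrier and to shrink the energy released. It reasoned that a carbonyl group was a poorer partner than an alkene in orbital overlap. The forecaster thought the difluoromethyl group would lower the carbonyl acceptor orbital and pull the barrier down somewhat. Bromine on C4 was expected to deactivate the diene slightly by induction. The strong new carbon-oxygen bond and the two oxygens on C7 were expected to offset part of the lost stabilisation.

How high the barrier stands is the first question. What follows is electronic energy at ωB97M-V/def2-TZVP on geometries from B3LYP-D3(BJ)/def2-SVP in the gas phase, with each barrier counted from the separated molecules, wherever nothing else is named. The calculation gives an 18.5 kcal/mol barrier above the separated molecules, in electronic energy at ωB97M-V/def2-TZVP//B3LYP-D3(BJ)/def2-SVP in the gas phase. For this barrier, the blind forecast of 26.0 kcal/mol for the barrier in electronic energy above the separated molecules at ωB97M-V/def2-TZVP//B3LYP-D3(BJ)/def2-SVP in the gas phase proved 7.5 kcal/mol too high.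

Other kinds of energy describe the same saddle point. Zero-point energy brings a 20.2 kcal/mol barrier above the separated molecules, in electronic energy with zero-point energy at ωB97M-V/def2-TZVP//B3LYP-D3(BJ)/def2-SVP in the gas phase. Next comes a 19.3 kcal/mol barrier above the separated molecules, in enthalpy at ωB97M-V/def2-TZVP//B3LYP-D3(BJ)/def2-SVP in the gas phase. The step to free energy brings a 33.7 kcal/mol barrier above the separated molecules, in free energy (harmonic, 1 atm) at ωB97M-V/def2-TZVP//B3LYP-D3(BJ)/def2-SVP in the gas phase. With the low modes treated after Grimme, the saddle point carries a 34.1 kcal/mol barrier above the separated molecules, in free energy (low modes after Grimme, 1 atm) at ωB97M-V/def2-TZVP//B3LYP-D3(BJ)/def2-SVP in the gas phase. The standard state of a free energy for dissolved species is the reference concentration, a fixed amount of each species per unit volume, to which the value refers in place of a reference pressure. On that footing the harmonic treatment yields a 31.8 kcal/mol barrier above the separated molecules, in free energy (harmonic, 1 M) at ωB97M-V/def2-TZVP//B3LYP-D3(BJ)/def2-SVP in the gas phase. The Grimme treatment of the low modes yields a 32.3 kcal/mol barrier above the separated molecules, in free energy (low modes after Grimme, 1 M) at ωB97M-V/def2-TZVP//B3LYP-D3(BJ)/def2-SVP in the gas phase.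

The path leads on to the product. The path has a reaction energy of 2.9 kcal/mol between the minima at the two ends of the path, in electronic energy at B3LYP-D3(BJ)/def2-SVP in the gas phase. The step shows a reaction energy of -2.7 kcal/mol between the minima at the two ends of the path, in electronic energy at ωB97M-V/def2-TZVP//B3LYP-D3(BJ)/def2-SVP in the gas phase. The two sides have a reaction energy of -6.8 kcal/mol between the separate, relaxed molecules of the two sides, in electronic energy at ωB97M-V/def2-TZVP//B3LYP-D3(BJ)/def2-SVP in the gas phase. The blind forecast of -6.0 kcal/mol for the reaction energy in electronic energy between the separate, relaxed molecules of the two sides at ωB97M-V/def2-TZVP//B3LYP-D3(BJ)/def2-SVP in the gas phase proved 0.8 kcal/mol too high, which counts as a hit.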